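How far along its path does the saddle point of the step `CC(=O)[C:7]#[N+:8][O-:3].FC(F)(F)[CH:9]=[CH2:1]>>CC(=O)[C:7]1=[N:8][O:3][CH2:1][C@H:9]1C(F)(F)F` lie, how does that position go with the reaction energy, and does this step go with its class?

Two bonds have to be made, C7-C9 and O3-C1, and none has to be broken as drawn. C7-N8 drops to a double bond, and C9-C1 drops to a single bond.

As drawn, from left to right, this step is a 1,3-dipolar cycloaddition of a nitrile oxide to an alkene.

One molecule is the nitrile oxide `CC(=O)[C:7]#[N+:8][O-:3]`. Its reacting chain runs C7, N8, O3. C7 is joined to N8 by a triple bond, N8 carries the formal positive charge, and O3, the terminal atom of the chain, carries the formal negative charge. C7 has one substituent, an acetyl group, joined through its carbonyl carbon, and this places a ketone carbonyl right next to the reacting carbon.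

The other molecule is the alkene `[CH2:1]=[CH:9]C(F)(F)F`, whose double bond is C9-C1. C1 is a methylene end with two hydrogens and no other group. C9 bears one hydrogen and the trifluoromethyl group, whose three fluorines stand on the carbon next to C9.

The new bonds join the ends of the two chains. C7-C9 forms between the carbon with the acetyl group and the carbon with the trifluoromethyl group, and O3-C1 forms between the terminal oxygen and the methylene end. At the saddle point the reacting atoms form a ring of five atoms.

The product is `CC(=O)[C:7]1=[N:8][O:3][CH2:1][C@H:9]1C(F)(F)F`. Its ring runs through C7, N8, O3, C1 and C9 and back to C7. C7 is joined to N8 by a double bond, and N8-O3 is drawn as a single bond on both sides of the reaction. N8 and O3 carry no formal charge in the product. The acetyl group stays on C7, outside the ring, and the trifluoromethyl group stays on C9, which also keeps its hydrogen and is a stereocentre as drawn. The two groups therefore stand on neighbouring ring atoms, with the methylene carbon C1 between C9 and the ring oxygen O3.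

Counted from the complex of the two partners, the energies are electronic, at B3LYP-D3(BJ)/def2-SVP in the gas phase; how far a bond has come is measured by the share made of its change in Wiberg bond order from end to end of the path. 13.7 kcal/mol up to the saddle point, -39.0 kcal/mol from end to end of the path. The saddle point has C7-C9 at 2.19 Å (bond order 0.28) and O3-C1 at 2.40 Å (bond order 0.21). 25%: so far, on the mean, the two forming bonds have come at the saddle point; over 1,461 steps of the class, computed alike, the median is 26%, and the middle eight tenths run from 21% to 31%: this step lies inside that span. These steps split at their median reaction energy, -34.6 kcal/mol: the more downhill half has its saddle points at a median of 24%, the other half at 29%: in this class the bonds have come less far at the saddle points of the more downhill steps; this step is of the more downhill half. Its class beside two others computed alike, in the order of their median reaction energies; each gives that median and the median of how far the bonds have come at the saddle points: this step's own class, 1,461 steps: -34.6 kcal/mol, 26%; 37 steps of the kind a transfer of two hydrogens from formic acid to an imine, drawn as one step: -17.3 kcal/mol, 50%; 508 steps of the kind a [1,5]-sigmatropic hydrogen shift: -3.4 kcal/mol, 49%. A next step of this step's class has 5 points to allow for around the class's median: eight of ten or more of its steps keep within that; less far the more downhill that next step is. For steps of this kind the more reliable ωB97M-V/def2-TZVP puts the reaction energy about 10 kcal/mol lower than B3LYP-D3(BJ)/def2-SVP does, which would make it about -49 kcal/mol for this step. At ωB97M-V/def2-TZVP the median reaction energy for this step's class would be about -45 kcal/mol in place of -34.6 kcal/mol.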